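A: The forecaster could see the structures, the bonds that change, the level and the medium, and it saw no number of the calculation. The step as it was drawn for it: `c1(ccc(cc1)[C@H]1C[C@@H]1C(=O)N1CCC(CC1)C[N:4](CCC[CH2:9][Br:8])CC1CCCCC1)F>>C1CCCC(C[N+:4]2([CH2:9]CCC2)CC2CCN(C([C@@H]3[C@H](C3)c3ccc(cc3)F)=O)CC2)C1.[Br-:8]`

B: What is in the drawing?

A: The step is a displacement of bromide by an amine of the same chain, which closes a ring.

B: Read the atoms for me.

A: N4 bears a cyclohexylmethyl arm, a methylene joined to the piperidine ring of the amide, and a chain of four carbons. The end carbon of that chain is C9, and it carries Br8. N4-C9 forms and C9-Br8 breaks. The product cation holds a new five-membered ring, and bromide is the second product.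

B: How did the forecaster get from there to a barrier?

A: The forecaster reasoned that a neutral amine would give two opposite charges here. It argued that those charges would find no outside stabilisation, which should keep the barrier up.

B: What should pull the barrier down?

A: Bromide should be a good leaving group, and it should stay close to the new cation. The attraction within that ion pair should offset much of the cost of separation. The nitrogen, with its three alkyl groups, was thought to be a fairly strong nucleophile.

B: And against that?

A: The two large arms on nitrogen might cost a little.

B: What about the two bonds?

A: The forecaster expected a late transition state. It reasoned that the carbon-bromine bond should be stretched substantially, and that the forming nitrogen-carbon bond should be fairly short.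

B: Then to the calculation. Where do its numbers come from?

A: The origin of the energies and geometries is a neural network potential, OrbMol v2. For everything below, barriers count from the minimum at the start of the path, in gas-phase electronic energy, if nothing else is said.

B: How high is the saddle point?

A: The computation gives a 22.7 kcal/mol barrier. The blind guess of 21.0 kcal/mol for the barrier turned out 1.7 kcal/mol too low. A single starting conformer lies behind the barrier.

B: And the overall step?

A: For that it has a 4.2 kcal/mol reaction energy from the first minimum to the last, where the products remain together as an ion pair.

B: What do the two bonds look like at the transition state?

A: The bond orders are Wiberg values, computed with GFN2-xTB. The transition state has an N4-C9 bond order of 0.31 at the transition state and a C9-Br8 bond order of 0.56. By these bond orders, the transition state lies earlier than the forecaster expected.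

B: Now the lengths, the new bond to begin with.

A: The product has an N4-C9 length of 1.54 Å in the path's last minimum, and the saddle point shows N4-C9 of length 2.09 Å at the saddle. The guess of 2.05 Å for N4-C9 came out 0.04 Å too short.

B: And the bond to bromine?

A: The reactant has C9-Br8 of length 1.96 Å at the reactant end of the path, and the saddle point shows C9-Br8 of length 2.49 Å in the transition state. The forecast of 2.55 Å for C9-Br8 came out 0.06 Å too long. The potential imitates ωB97M-V with def2-TZVPD. The reaction energy is uphill only because nothing solvates the ions in the gas phase: in a polar solvent such a ring closure runs downhill, to the ammonium salt.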